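I start with what is drawn. The two reactants are `C/[CH:3]=[C:8](\C)[CH:4]=[O:5]` and `C/[C:8]([CH:4]=[O:5])=[CH:3]\N`. Each has a formyl group, C4 and O5, on C8. C8 also carries a methyl group. C8 is double-bonded to C3. That much is shared. C3 is where they part: it carries a methyl group in the methyl member and an amino group in the amino member. The methyl member runs as `C/[CH:3]=[C:8](\C)[CH:4]=[O:5]>>C[C@@H:3]1[O:5][CH:4]=[C:8]1C`. The new bond is C3-O5. It closes a ring of four atoms: C3, C8, C4 and O5. C8-C3 drops to a single bond. C8-C4 rises to a double bond. C4-O5 drops to a single bond. The one change sits directly on C3, the atom that gains the bond to O5.

What should that group do? The forecaster reasoned that the amino group would conjugate through the double bond into the carbonyl. That alone would tend to raise the barrier. The forecaster expected charge to be pulled from C3 toward oxygen during the closure. It reasoned that a nitrogen lone pair on C3 would feed that deficit far better than a methyl group could. It expected nitrogen and oxygen on the same carbon to stabilize the ring strongly. Methyl would offer only weak help at that position. The forecaster concluded that the amino member would have the lower barrier, and it expected a clear gap between the two.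

What follows is electronic energy at ωB97M-V/def2-TZVP on geometries from B3LYP-D3(BJ)/def2-SVP in the gas phase wherever nothing else is named, with each barrier counted from the minimum at the reactant end of the path. The blind forecast that the amino member would have the lower barrier holds: the barrier in electronic energy above the minimum at the reactant end of the path at ωB97M-V/def2-TZVP//B3LYP-D3(BJ)/def2-SVP in the gas phase for the amino member, 37.4 kcal/mol, is lower than that for the methyl member, 50.1 kcal/mol. On the size of the gap, the blind forecast of 4.0 kcal/mol for the gap by which the amino member would lie below the other, both barriers taken in electronic energy above the minimum at the reactant end of the path at ωB97M-V/def2-TZVP//B3LYP-D3(BJ)/def2-SVP in the gas phase, came out 8.7 kcal/mol too small. Going from the methyl group to the amino group on C3, the calculation finds that the barrier in electronic energy above the minimum at the reactant end of the path at ωB97M-V/def2-TZVP//B3LYP-D3(BJ)/def2-SVP in the gas phase of the amino member lies 12.7 kcal/mol below that of the methyl member.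

Now I look at each transition state. The charges are IAO charges and the bond orders are of Wiberg's kind, in the IAO basis, at B3LYP-D3(BJ)/def2-SVP. The transition state is central in both members. I begin at C3, the atom that carries the change. On that atom the optimised structures show that the charge on C3 at the transition state of the methyl member, 0.10 e, is more negative than that at the transition state of the amino member, 0.16 e. Then O5, the other end of the forming bond. At O5, the calculation has it that the charge on O5 at the transition state of the methyl member, -0.44 e, is more positive than that at the transition state of the amino member, -0.50 e.

I take the product end next. The rings are drawn as `CC1=CO[C@H]1C` for the methyl member and `CC1=COC1N` for the amino member. For these two rings, the computed result is that the reaction energy in electronic energy between the minima at the two ends of the path at ωB97M-V/def2-TZVP//B3LYP-D3(BJ)/def2-SVP in the gas phase for the amino member, 26.8 kcal/mol, is higher than that for the methyl member, 22.4 kcal/mol. At this level, and counted from each reactant, the forecaster's expectation of a more stabilized ring for the amino member is not borne out.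

Does the charge on O5 at the transition state go along with the barrier here?

In this pair the lower barrier in electronic energy above the minimum at the reactant end of the path at ωB97M-V/def2-TZVP//B3LYP-D3(BJ)/def2-SVP in the gas phase goes with the more negative charge on O5 at the transition state.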